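Bonds to make and break, reading `C[CH:3]=[N+:2]=[N-:8].c1coc([C:7]#[CH:1])n1>>C[C@H:3]1[N:2]=[N:8][C:7](c2ncco2)=[CH:1]1`: C3-C1 and N8-C7 form, no bond breaks outright, C3-N2 drops to a single bond, and C1-C7 goes from triple to double. The molecule on the left is diazoethane. C3 carries a methyl group and one hydrogen and is double-bonded to N2, the central nitrogen with the formal plus charge; N8 is the terminal nitrogen with the formal minus charge. The molecule on the right is an oxazole with an ethynyl group on the ring carbon that lies between the ring oxygen and the ring nitrogen. C7 is the alkyne carbon attached to that ring carbon, and C1 is the alkyne end, carrying one hydrogen. New in the product is a ring of five atoms, C3, N2, N8, C7 and C1, and the formal charges are gone. C3 now has four single bonds and is a stereocentre as drawn, C1 and C7 are the ends of the ring's carbon-carbon double bond, and N2 and N8 are the ends of its nitrogen-nitrogen double bond.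

We have computed 48 reactions of this reaction's class ourselves and counted them into a card (the numbers of one class's reactions, counted together); as drawn, each of them is a 1,3-dipolar cycloaddition of a diazo compound to an alkyne; without exception they pair a diazo compound with a terminal alkyne; the card takes, of each reaction, the path that bonds the substituted carbon of the alkyne to the nitrogen end of the dipole. From one of the card's reactions to the next the group on the diazo carbon and the group on the triple bond change; nothing else that is drawn differs among them. The setting: electronic energy, ωB97M-V/def2-TZVP//B3LYP-D3(BJ)/def2-SVP, the gas phase; a barrier is measured from the separated molecules. The card's barriers: median 15.1 kcal/mol; eight in ten from 11.1 kcal/mol to 18.4 kcal/mol. The card's test on itself: each member is left out in turn and given the median of the others; the mean absolute error is 2.2 kcal/mol, and 44% of the estimates lie within two kcal/mol. The card's estimate for this reaction, made without it, comes to 15.2 kcal/mol. 11.6 kcal/mol is the barrier from this reaction's own calculation. This barrier lies inside the span in which eight of ten of the card's barriers lie. The estimate missed by 3.6 kcal/mol, too high; that is larger than the card's mean error of 2.2 kcal/mol. At the saddle point, eight of ten of the card's reactions show C3-C1 at 2.15 Å to 2.25 Å; estimate 2.21 Å, calculation 2.17 Å; eight of ten of the card's reactions show N8-C7 at 2.30 Å to 2.54 Å; estimate 2.38 Å, calculation 2.53 Å.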